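Note to self: start with the groups on the reacting atoms. Reading them off `O=[N+]([O-])c1cccc([C:7]([CH:5]=[CH2:4])=[N+:6]=[N-:2])c1>>O=[N+]([O-])c1cccc([C:7]2=[CH:5][CH2:4][N:2]=[N:6]2)c1`, C7 carries the diazo group, a vinyl group and an aryl ring, and that ring has a nitro group meta to C7. As drawn, from left to right, this step is a 1,5-electrocyclisation of a vinyldiazo compound to a 3H-pyrazole.

In the reactant, C7 has no hydrogen: its three partners are N6, C5 and the aryl carbon. N6 is the middle atom of the diazo unit and has the formal plus charge. N2 is the outer nitrogen, with the formal minus charge and N6 as its one partner. C5 carries one hydrogen and is double-bonded to C4, a methylene end with two hydrogens. Bond C4-N2 forms between the methylene end and the outer nitrogen. C5-C7 rises to a double bond. C4-C5 and N6-C7 each drop to a single bond. Neither nitrogen carries a formal charge in the product. As drawn, the product holds a five-membered ring with the nitrated aryl group on one of its carbons.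

A barrier is counted from the reactant at its lowest located minimum; a solvent model enters by single points alone, on the geometries optimised in the gas phase; the barriers told here are electronic energies, all at B3LYP-D3(BJ)/def2-SVP. This step's barrier is 23.7 kcal/mol in a conductor-like polarizable continuum model of acetonitrile and 23.0 kcal/mol in the SMD (solvation model based on density) continuum model of acetonitrile, a shift of -0.7 kcal/mol with the change of model. Looking at all 97 counted steps of this class, the shift of the barrier has -0.6 kcal/mol as its median and -0.7 kcal/mol to -0.3 kcal/mol as the span of eight in ten; this step is one of the counted; it lies at the lower edge of that span. Where a further step of this class comes in, take 0.6 kcal/mol off its barrier in the conductor-like model of acetonitrile to estimate the one in the SMD model of acetonitrile; the margin on that is 0.3 kcal/mol, the span's greatest distance from the median; the margin takes up the spread of the shift: how near a continuum model comes to a real solvent is another matter. Carried out on this step, the rule gives 23.7 kcal/mol less 0.6 kcal/mol, that is 23.1 kcal/mol; the barrier computed in the SMD model of acetonitrile is 23.0 kcal/mol, so that 0.1 kcal/mol lies between the two, inside the margin; with nothing taken off the gap would be 0.7 kcal/mol.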